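The step as drawn reads `[CH:6]#[N+:1][CH2-:7].C1CO[CH:4]=[CH:8]C1>>C1CO[C@@H:4]2[CH:6]=[N:1][CH2:7][C@@H:8]2C1`. On the left, the open-chain partner is three heavy atoms long. C6 carries a single hydrogen and stands at the end of a triple bond to N1, which bears the positive charge. N1 is also bonded to C7, a methylene end that bears the negative charge. No further group sits on C6 or C7.

The second partner is a six-membered ring with one oxygen atom and one double bond. C4 and C8 are the two carbons of the double bond, and each carries one hydrogen. C4 sits directly on the ring oxygen, and C8 sits on a ring methylene group. Besides C4 and C8, the ring holds the oxygen and three methylene groups.

On the right, the carbon-nitrogen bond at C6 is drawn double. Two bonds form, C6-C4 and C7-C8, and C4-C8 drops to a single bond. The new ring runs through C4, C6, N1, C7 and C8, and it shares the bond C4-C8 with the old ring, which keeps its oxygen on C4. As drawn, from left to right, this step is a 1,3-dipolar cycloaddition of a nitrile ylide to an alkene.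

From here on, unless something else is named, barriers are counted from the complex of the two partners and given in electronic energy, in the gas phase, at B3LYP-D3(BJ)/def2-SVP. Throughout, the charges are IAO charges and the bond orders are of Wiberg's kind, in the IAO basis. The atoms to watch along the path are the pairs C6 and C4, and C7 and C8. Once 4% of the stretch of the path in which the bonds change lies behind, the electronic energy at B3LYP-D3(BJ)/def2-SVP in the gas phase has come to 8.6 kcal/mol above the complex of the two partners; C6-C4 measures 2.70 Å (bond order 0.06), C7-C8 measures 2.73 Å (0.05).

Where on the path does the transition state of this step lie? The transition state lies at 34% of the stretch of the path in which the bonds change.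

How high does that transition state stand? The calculation gives a barrier that comes to 15.3 kcal/mol above the complex of the two partners, in electronic energy at B3LYP-D3(BJ)/def2-SVP in the gas phase. Beside it stands a barrier that comes to 16.7 kcal/mol above the complex of the two partners, in electronic energy at ωB97M-V/def2-TZVP//B3LYP-D3(BJ)/def2-SVP in the gas phase.

How far have the two forming bonds come at the transition state? At the transition state the two forming bonds stand, on average, at 28% of their change in bond order; under 40% counts as early and over 60% as late, so it is early; the per cent of the stretch measures something else, the place on the way.

What do C6-C4 and C7-C8 measure further on along the path, and where does the energy stand there? Once 77% of the stretch of the path in which the bonds change lies behind, the electronic energy at B3LYP-D3(BJ)/def2-SVP in the gas phase has come to 15.9 kcal/mol below the complex of the two partners; C6-C4 measures 1.95 Å (bond order 0.76), C7-C8 measures 1.90 Å (0.84).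

The point at 77% of that stretch is not the path's end: its energy stands 43.6 kcal/mol above the minimum at the product end of the path. The calculation assigns the step a reaction energy of -59.5 kcal/mol between the minima at the two ends of the path, in electronic energy at B3LYP-D3(BJ)/def2-SVP in the gas phase. On the same geometries the more reliable ωB97M-V/def2-TZVP gives this step a reaction energy of -67.7 kcal/mol.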